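`CC(C)(C)[C@H:1]1[C:9](C)=[CH:3][C:6]1=O`

What does this step do to its atoms, and what can I carry over to a further step of the same class?

Look first at what sits around the reacting atoms. C1 bears a tert-butyl group and one hydrogen, its neighbour C9 bears a methyl group, C3 bears one hydrogen, and C6 bears the oxygen: `CC(C)(C)[C@H:1]1[C:9](C)=[CH:3][C:6]1=O>>CC(C)(C)/[CH:1]=[C:9](/C)[CH:3]=[C:6]=O`.

The step drawn here, read from left to right, is an electrocyclic ring opening of a cyclobutenone to a vinylketene.

Take the two sides in turn. On the left stands a four-membered ring that holds a ketone and one carbon-carbon double bond. The ring runs through C1, C9, C3 and C6, with C6 as the ketone carbon, and C1 is a stereocentre. On the right stands an open chain: C1 is now an alkene carbon, and the ketene unit lies at the far end of the chain, with C6 as its terminal carbon. Now the bonds. C6-C1 breaks, and C1 and C6 share no bond on the product side. C1-C9 rises to a double bond, and as drawn this new double bond carries the tert-butyl group and the methyl group on opposite sides. C3-C9 drops to a single bond. C6-C3 rises to a double bond, and C6 on the right has two partners, C3 and the oxygen, each joined by a double bond.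

Reaction energies are differences between the reactant and the product, each at its lowest located minimum; electronic energies in the gas phase are used throughout; both levels are run on one set of geometries, from B3LYP-D3(BJ)/def2-SVP. This step's reaction energy is 2.7 kcal/mol at B3LYP-D3(BJ)/def2-SVP and -0.5 kcal/mol at B3LYP-D3(BJ)/def2-TZVP: the reaction energy shifts by -3.2 kcal/mol; the two levels give the reaction energy opposite signs. In this class, with 919 steps counted, the same change of level shifts the reaction energy by -1.8 kcal/mol in the median, by -2.9 kcal/mol to -0.7 kcal/mol in eight of ten; this step, one of those counted, lies under that span. With a further step of this class in hand, the class's rule gives that step's reaction energy at B3LYP-D3(BJ)/def2-TZVP as the one at B3LYP-D3(BJ)/def2-SVP less 1.8 kcal/mol, allowing 1.1 kcal/mol, that span's farthest reach from its median; the margin tells how well the one level can stand in for the other in this class, not how accurate either is. For this step the rule yields 2.7 kcal/mol less 1.8 kcal/mol, that is 0.9 kcal/mol; the calculation at B3LYP-D3(BJ)/def2-TZVP has -0.5 kcal/mol; the difference, 1.4 kcal/mol, is outside the margin. For steps of this kind the more reliable ωB97M-V/def2-TZVP puts the reaction energy about 4 kcal/mol higher than B3LYP-D3(BJ)/def2-TZVP does, which would make it about +4 kcal/mol for this step. In electronic energy the step is therefore uphill, not downhill.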